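Notes to self, groups at the reacting carbons straight off the drawing: `O=[C:5]=[CH:9]F.O=[C:2]=[CH:6]C(F)(F)F>>O=[C:5]1[C@@H:9](F)[C:2](=O)[C@@H:6]1C(F)(F)F`. The step drawn here, read from left to right, is a [2+2] cycloaddition of two ketenes to a cyclobutane-1,3-dione. The fluorinated ketene carries one fluorine and one hydrogen on C9, and C5 is its central carbon, double-bonded to oxygen and to C9. In the other ketene, C6 carries a trifluoromethyl group and one hydrogen, and C2 is the central carbon, double-bonded to oxygen and to C6. Two bonds form between the molecules, C9-C2 and C5-C6. Each of them joins the central carbon of one ketene to the substituted carbon of the other. C9-C5 drops to a single bond, and C6-C2 drops to a single bond. The product ring has four carbons, in the order C5, C9, C2, C6, with C6 bonded back to C5. C5 and C2 are its ketone carbons. C9 and C6 are both stereocentres as drawn in the product. Barriers are heights above the separated molecules; barriers are told in electronic energy, at B3LYP-D3(BJ)/def2-SVP; the geometries are those optimised in the gas phase, and a solvent model enters by single-point energies on them. For this step the calculation gives a barrier of 13.3 kcal/mol in the gas phase and of 5.7 kcal/mol in a conductor-like polarizable continuum model of acetonitrile: a change of -7.6 kcal/mol. Taking the 45 counted steps of the class together, the median shift of the barrier is -4.7 kcal/mol; eight of ten lie between -6.5 kcal/mol and -3.3 kcal/mol; this step does not belong to those counted and lies below that span. Turning to a further step of this class, its barrier in the gas phase less 4.7 kcal/mol stands for the one in the conductor-like model of acetonitrile, the margin being 1.8 kcal/mol, the span's greatest distance from the median; what the margin covers is the shift's spread among the counted steps, not a model's error. Taking this step as the case, 13.3 kcal/mol less 4.7 kcal/mol is 8.6 kcal/mol; computed in the conductor-like model of acetonitrile, the barrier is 5.7 kcal/mol, a distance of 2.9 kcal/mol, outside the margin; the barrier in the gas phase, left as it is, lies 7.6 kcal/mol from the value computed in the conductor-like model of acetonitrile.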